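The question: how high is the barrier of the step `Fc1cccc([N:3]=[N+:9]=[N-:6])c1.C/[CH:8]=[CH:5]/CC#N>>C[C@@H:8]1[N:6]=[N:9][N:3](c2cccc(F)c2)[C@H:5]1CC#N`, and how does that figure change with the kind of energy in which it is quoted?

As drawn, N3 of the azide carries the fluorophenyl ring, with the fluorine meta to the nitrogen. N9 is the middle nitrogen of the azide and N6 its open end. C5 of the alkene carries the cyanomethyl group, C8 carries a methyl group, and the double bond between them is trans. N3-C5 forms and N6-C8 forms, and these two new bonds close a five-membered ring. C5-C8 drops to a single bond, and N3-N9 drops to a single bond. As drawn, from left to right, this step is a 1,3-dipolar cycloaddition of an azide to an alkene.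

The forecaster reasoned that neither alkene substituent was conjugated with the double bond. It expected an internal alkene to react more slowly than a terminal one because both of its carbons were substituted. It expected a barrier somewhat above that of a simple terminal alkene. The forecaster reasoned that turning two pi bonds into two carbon-nitrogen sigma bonds should make the step clearly exothermic. It expected less release than with an alkyne, and it thought that the loss of alkene substitution would trim the release further.

What follows is electronic energy at ωB97M-V/def2-TZVP on geometries from B3LYP-D3(BJ)/def2-SVP in the gas phase, with each barrier counted from the separated molecules, wherever nothing else is named. The calculation finds a 19.5 kcal/mol barrier at ωB97M-V/def2-TZVP//B3LYP-D3(BJ)/def2-SVP in the gas phase, in electronic energy, above the separated molecules. The blind forecast of 22.0 kcal/mol for the barrier in electronic energy above the separated molecules at ωB97M-V/def2-TZVP//B3LYP-D3(BJ)/def2-SVP in the gas phase came out 2.5 kcal/mol too high.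

The first correction brings a 20.5 kcal/mol barrier at ωB97M-V/def2-TZVP//B3LYP-D3(BJ)/def2-SVP in the gas phase, in electronic energy with zero-point energy, above the separated molecules. The next kind of energy brings a 20.0 kcal/mol barrier at ωB97M-V/def2-TZVP//B3LYP-D3(BJ)/def2-SVP in the gas phase, in enthalpy, above the separated molecules.

The free energy of activation is the free energy of the saddle point minus that of the starting molecules, and it is the quantity that enters a rate expression. For this step it comes out as a 33.5 kcal/mol barrier at ωB97M-V/def2-TZVP//B3LYP-D3(BJ)/def2-SVP in the gas phase, in free energy (harmonic, 1 atm), above the separated molecules. A different treatment of the soft vibrations yields a 34.7 kcal/mol barrier at ωB97M-V/def2-TZVP//B3LYP-D3(BJ)/def2-SVP in the gas phase, in free energy (low modes after Grimme, 1 atm), above the separated molecules. A change of standard state turns the first of these into a 31.6 kcal/mol barrier at ωB97M-V/def2-TZVP//B3LYP-D3(BJ)/def2-SVP in the gas phase, in free energy (harmonic, 1 M), above the separated molecules. The same change turns the second into a 32.8 kcal/mol barrier at ωB97M-V/def2-TZVP//B3LYP-D3(BJ)/def2-SVP in the gas phase, in free energy (low modes after Grimme, 1 M), above the separated molecules.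

What remains is where the step leads. The path has a -23.3 kcal/mol reaction energy at ωB97M-V/def2-TZVP//B3LYP-D3(BJ)/def2-SVP in the gas phase, in electronic energy, between the minima at the two ends of the path. The geometry method has a -19.1 kcal/mol reaction energy at B3LYP-D3(BJ)/def2-SVP in the gas phase, in electronic energy, between the minima at the two ends of the path. The step shows a -31.7 kcal/mol reaction energy at ωB97M-V/def2-TZVP//B3LYP-D3(BJ)/def2-SVP in the gas phase, in electronic energy, between the separate, relaxed molecules of the two sides. The blind forecast of -26.0 kcal/mol for the reaction energy in electronic energy between the separate, relaxed molecules of the two sides at ωB97M-V/def2-TZVP//B3LYP-D3(BJ)/def2-SVP in the gas phase came out 5.7 kcal/mol too high.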